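Begin at the reactant end of the path, before any bond has started to change. Two ketenes stand there, drawn with the reacting atoms labelled: `CC(C)=[C:4]=[O:2].CC(C)[CH:6]=[C:3]=O>>CC(C)=[C:4]1[O:2][C:3](=O)[C@H:6]1C(C)C`. As drawn, from left to right, this step is a [2+2] cycloaddition of two ketenes to a 4-alkylidene beta-lactone (the diketene type).

The left-hand molecule, `CC(C)=[C:4]=[O:2]`, is a chain of three atoms joined by two double bonds: a carbon carrying two methyl groups, then C4, then O2. C4 bears no hydrogen and no substituent of its own beyond those two double bonds. The right-hand molecule, `CC(C)[CH:6]=[C:3]=O`, is also such a chain: C6, then C3, then an oxygen that carries no label. C6 bears one hydrogen and one isopropyl group, attached through the branching carbon of that group. C3 bears nothing but its two double bonds, to C6 and to the unlabelled oxygen.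

The product is drawn as `CC(C)=[C:4]1[O:2][C:3](=O)[C@H:6]1C(C)C`. Its ring is four-membered, with three carbons and one oxygen. Going round that ring one meets C4, O2, C3 and C6, and C6 closes back onto C4.

Two bonds form between the ketenes. C6-C4 forms between the carbon bearing the isopropyl group and the carbon that held O2 by a double bond. C3-O2 forms between the oxygen of the left-hand ketene and the carbon holding the unlabelled oxygen. Nothing is drawn as breaking: C6-C3 drops to a single bond, and C4-O2 drops to a single bond. Each ketene keeps its other double bond. At C3, the double bond to the unlabelled oxygen stands in the product as the lactone carbonyl. At C4, the double bond to the carbon with two methyl groups stands outside the ring as the alkylidene unit.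

As drawn, then, the new bond C6-C4 has the isopropyl group on one of its ends and the two methyl groups one atom away from its other end. The new bond C3-O2 has neither group on its own atoms: C3 carries its oxygen, and O2 carries nothing else. C6 is the one ring atom with a hydrogen, and it is drawn with a defined configuration.

The drawings settle the connectivity at the two ends of the path; the course between those ends belongs to the calculation.

At B3LYP-D3(BJ)/def2-SVP in the gas phase: electronic energies, counted from the complex of the two partners; a bond's progress is the share made of its change in Wiberg bond order between the path's two ends. The step has a barrier of 26.1 kcal/mol and a reaction energy of -28.8 kcal/mol. At the saddle point C6-C4 measures 1.73 Å (bond order 0.64) and C3-O2 measures 2.43 Å (bond order 0.13). At the saddle point the two forming bonds have come 39% of their way on the mean; its class, 251 steps computed alike, has a median of 33%, with eight of ten from 26% to 44%: this step lies inside that span. These steps split at their median reaction energy, -30.8 kcal/mol: the more downhill half has its saddle points at a median of 28%, the other half at 39%: in this class the bonds have come less far at the saddle points of the more downhill steps; this step is of the less downhill half. Beside two other classes computed alike, from the most downhill on, each with its median reaction energy and the median of how far the bonds have come at its saddle points: 166 steps of the kind an intramolecular Diels-Alder reaction: -36.3 kcal/mol, 35%; this step's own class, 251 steps: -30.8 kcal/mol, 33%; 71 steps of the kind a 1,3-dipolar cycloaddition of nitrous oxide to an alkene: +0.9 kcal/mol, 42%. Over the steps of this step's class the bond in C6-C4's place is the further along at the saddle point in 97 of every 100, the one in C3-O2's place in 0; in 3 the two are level or no call can be made; in this step C6-C4 is the further along. A next step of this step's class has 11 points to allow for around the class's median: eight of ten or more of its steps keep within that; less far the more downhill that next step is. At the more reliable ωB97M-V/def2-TZVP the median reaction energy for the 1,3-dipolar cycloaddition of nitrous oxide to an alkene would be about -5 kcal/mol in place of +0.9 kcal/mol, so over half of the steps counted for it are downhill, not uphill.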